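The forecaster saw the structures and the bonds that change, and it saw no number of the calculation. The drawing in front of it was this: `c1cc2cc(c(C)nc2cc1)C1C[C@H]([c:9]2[cH:4][c:8](Oc3c(cc(c(n3)Cl)Cl)Cl)ccc2)N(N=1)C(C)=O.[CH3:7]>>O(c1c(cc(Cl)c(n1)Cl)Cl)[C:8]1[C@@H:4]([CH3:7])[C:9]([C@@H]2N(N=C(c3c(nc4ccccc4c3)C)C2)C(=O)C)=CC=C1`. In kind, the step is an addition of a small carbon radical to a carbon of a six-membered aromatic ring. C4 is a ring carbon bearing hydrogen, set between C8, which carries the aryloxy oxygen, and C9, which carries the five-membered ring. C4-C7 forms, and C8-C4 and C9-C4 drop to single bonds in the product, where C8 is drawn as the radical carbon.

The forecaster reasoned that the ring should give up its stabilisation, and that the step should be only moderately exothermic. It reasoned that the oxygen on C8 and the alkyl group on C9 should each offer slight help to the adduct. The forecaster judged that the electron-poor trichloropyridyl group should weaken the help from the oxygen. The forecaster assumed that the small methyl radical should pay only a limited penalty for attack between two substituents. The electronic barrier should then resemble that for addition to an unsubstituted benzene ring. The forecaster argued that joining two separate species should add an entropy penalty, partly offset by soft modes in the transition state. It expected the free energy barrier to come from those two parts. The forecaster reasoned that the transition state should be early. It expected the forming C4-C7 bond to remain long there.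

Gas-phase free energy (298 K, 1 atm, low modes treated after Grimme) is meant, counted from the separated molecules. Structures and energies are those of a neural network potential named OrbMol v2.

The computation shows a reaction energy that comes to -5.6 kcal/mol between the separate, relaxed molecules of both sides. The addition at C4 faces a 16.8 kcal/mol barrier. The blind guess of 16.5 kcal/mol for the barrier lay 0.3 kcal/mol too low. A single starting conformer stands behind the barrier.

Now the ring bonds around the attacked carbon. On the oxygen side the ring shows C8-C4 at 1.38 Å at the start of the path, C8-C4 measuring 1.41 Å at the saddle point and C8-C4 measuring 1.49 Å at the end of the path. On the side of the five-membered ring the same comparison gives C9-C4 of length 1.39 Å at the reactant end of the path, C9-C4 measuring 1.42 Å in the transition state and C9-C4 measuring 1.51 Å at the product end. The methyl group sits on the ring with C4-C7 of length 1.55 Å at the product end of the path. The forming bond appears with C4-C7 measuring 2.19 Å in the transition structure. The guess of 2.30 Å for C4-C7 turned out 0.11 Å too long. The potential aims to copy ωB97M-V/def2-TZVPD. To agree with DFT on similar steps, the energy of the separated reactants was raised by four tenths of a kcal/mol.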